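In `Clc1ccccc1/[CH:8]=[CH:3]\[CH2:7][N:2]=[N+:9]=[N-:6]>>Clc1ccccc1[C@@H:8]([N:6]=[N+:9]=[N-:2])[CH:3]=[CH2:7]`, N6-C8 forms. N2-C7 breaks in the same step. As drawn, from left to right, this step is a [3,3]-sigmatropic shift of an allylic azide (Winstein rearrangement). The reactant carries an azide, a chain of three nitrogens, N2, N9 and N6, attached through N2 to the methylene carbon C7. C7 is joined to C3, and C3 has a double bond to C8, drawn cis, with C7 and the aromatic ring on the same side of it. That ring is a benzene ring joined to C8, with a chlorine on the neighbouring ring carbon. C3 and C8 each carry one hydrogen. N6 is the free end of the azide in the reactant, and it is the atom that bonds to C8. C3-C8 drops to a single bond and C7-C3 rises to a double bond. In the product the azide hangs from C8 through N6, with N2 as its free end, and C3 and C7 make up a new vinyl group on C8. C8 now bears four different groups, the hydrogen, the aromatic ring, N6 and C3, and is a stereocentre, drawn as one configuration. The geometries come from B3LYP-D3(BJ)/def2-SVP; the barriers, electronic energies in the gas phase, count from the reactant at its lowest located minimum. 27.5 kcal/mol at B3LYP-D3(BJ)/def2-SVP, 25.2 kcal/mol at B3LYP-D3(BJ)/def2-TZVP: this step's barrier moves by -2.3 kcal/mol between the two. Among the 71 steps of its class computed alike the median move is -2.2 kcal/mol; between -2.6 kcal/mol and -1.6 kcal/mol lie eight of ten: this step lies inside that span. The barrier at B3LYP-D3(BJ)/def2-TZVP of a next step computed alike is estimated by its barrier at B3LYP-D3(BJ)/def2-SVP with the class's median added, give or take 0.6 kcal/mol: in the class itself that held for eight of ten or more of the steps. With nothing added this step's barriers at B3LYP-D3(BJ)/def2-SVP and at B3LYP-D3(BJ)/def2-TZVP lie 2.3 kcal/mol apart; the sum with the median, 25.3 kcal/mol, is 0.1 kcal/mol off, within the allowance. The 71 steps counted include this step.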